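Trust what is drawn and check the rest. At the reactant end of the path stand two separate molecules: `Clc1ccc([CH:5]=[N+:7]=[N-:1])cc1.C[C:2]#[C:8]C=O>>C[C:2]1=[C:8](C=O)[N:1]=[N:7][C@@H:5]1c1ccc(Cl)cc1`. As drawn, from left to right, this step is a 1,3-dipolar cycloaddition of a diazo compound to an alkyne.

Look at the diazo compound. C5 carries one hydrogen and a chlorophenyl ring; it is joined to N7, and N7 is joined to the terminal N1. As drawn, N7 bears the positive charge and N1 the negative one. Now the alkyne. C2 carries a methyl group, C8 carries an aldehyde group, and a triple bond links these two carbons.

In the drawn product a ring of five atoms holds C5, C2, C8, N1 and N7. Two bonds form to close it: C5-C2 and N1-C8. The carbon with the methyl group therefore ends up on C5, and the carbon with the aldehyde group on N1. C5-N7 drops to a single bond. C2-C8 is drawn triple on the left and double on the right, and both formal charges are gone. C5 ends up with four different neighbours: hydrogen, the chlorophenyl ring, N7 and C2.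

That drawing gives the two ends. The path between them is what needs checking, and two conventions come with it. By bond order is meant the Wiberg bond order in the IAO basis. Energies are given in electronic energy at B3LYP-D3(BJ)/def2-SVP in the gas phase and a barrier is counted from the complex of the two partners, unless something else is named.

Where does the transition state lie? 31% of the stretch of the path in which the bonds change lies before the transition state. That is a place on the way, and atoms are what count as evidence here. How far apart do C5 and C2 stand there, and N1 and C8? Once 31% of the stretch of the path in which the bonds change lies behind, the electronic energy at B3LYP-D3(BJ)/def2-SVP in the gas phase has come to 18.9 kcal/mol above the complex of the two partners; C5-C2 measures 2.12 Å (bond order 0.37), N1-C8 measures 2.42 Å (0.20).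

How high is that saddle point? The calculation finds a barrier that comes to 18.9 kcal/mol in electronic energy above the complex of the two partners at B3LYP-D3(BJ)/def2-SVP in the gas phase. Beside it stands a barrier that comes to 19.2 kcal/mol in electronic energy above the complex of the two partners at ωB97M-V/def2-TZVP//B3LYP-D3(BJ)/def2-SVP in the gas phase.

Is this transition state early or late? At the transition state the two forming bonds stand, on average, at 28% of their change in bond order; under 40% counts as early and over 60% as late, so it is early; the per cent of the stretch measures something else, the place on the way. Which of the two forming bonds has come further at that point? At the transition state, N1-C8 is less advanced than C5-C2. And do C5-C2 and N1-C8 change together, or one after the other? Along the path C5-C2 changes before N1-C8. Can each bond be pinned to a place on the path? C5-C2 reaches half of its change at 39% of the stretch of the path in which the bonds change, and N1-C8 reaches half of its change at 64% of that stretch. Along the path the bonds change in one stage.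

One more inspection of the same two pairs of atoms is due, beyond the saddle point. What do C5-C2 and N1-C8 measure further along? Once 76% of the stretch of the path in which the bonds change lies behind, the electronic energy at B3LYP-D3(BJ)/def2-SVP in the gas phase has come to 6.3 kcal/mol below the complex of the two partners; C5-C2 measures 1.57 Å (bond order 0.92), N1-C8 measures 1.93 Å (0.67).

From the point at 76% of that stretch the energy has 32.5 kcal/mol yet to fall to the minimum at the product end of the path. The step has a reaction energy of -38.8 kcal/mol in electronic energy between the minima at the two ends of the path at B3LYP-D3(BJ)/def2-SVP in the gas phase. B3LYP-D3(BJ)/def2-SVP puts this step's reaction energy too high: on the same geometries ωB97M-V/def2-TZVP gives -46.1 kcal/mol.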